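In the reaction `C/[C:4](C1CCCC1)=[S+:9]\[O-:6].FC(F)(F)[C:8]#[CH:2]>>C[C@:4]1(C2CCCC2)[S:9][O:6][C:8](C(F)(F)F)=[CH:2]1`, C4 carries a methyl group and a cyclopentyl group and is drawn with a double bond to S9. S9 is bonded to O6, and the drawing puts a formal plus charge on S9 and a formal minus charge on O6. In the other molecule, C8 carries the trifluoromethyl group and is joined by a triple bond to C2, which carries one hydrogen. The first molecule thus brings the chain C4, S9, O6, with a carbon at one end and an oxygen at the other. The second brings its two carbons, C8 and C2.

The right side of the drawing shows how these atoms end up connected. Two bonds form, C4-C2 and O6-C8, and they close a ring of five atoms: C4, S9, O6, C8 and C2. C4-S9 drops to a single bond. C2-C8 is drawn triple on the left and double on the right, with the trifluoromethyl group still on C8 and the hydrogen still on C2. S9-O6 is drawn single on both sides, and the formal charges are gone on the right. C4 carries four different neighbours there: the methyl group, the cyclopentyl group, S9 and C2.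

The step drawn here, read from left to right, is a 1,3-dipolar cycloaddition of a sulfine (a thiocarbonyl oxide) to an alkyne.

The drawing names the two ends and leaves the stretch between them open. What shape has the path from left to right? The path runs in one stage.

Where on that path does the transition state stand? The answer needs a yardstick for the bonds and one for the energies. By bond order is meant the Wiberg bond order in the IAO basis. What follows is electronic energy at B3LYP-D3(BJ)/def2-SVP in the gas phase wherever nothing else is named, with each barrier counted from the complex of the two partners. The transition state lies at 39% of the stretch of the path in which the bonds change. Judged by how far the bond changes have come, the transition state is early.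

What is there to look at in the molecule at that saddle point? The ones to watch are the gap between C4 and C2, where the methyl and cyclopentyl groups stand on C4, and the gap between O6 and C8, where the trifluoromethyl group stands on C8. At 39% of the stretch of the path in which the bonds change the electronic energy at B3LYP-D3(BJ)/def2-SVP in the gas phase is 17.2 kcal/mol above the complex of the two partners, with C4-C2 at 2.25 Å (bond order 0.32), O6-C8 at 2.14 Å (0.28).

How high is the climb to this point? The path's own figure is a 17.2 kcal/mol barrier in electronic energy above the complex of the two partners at B3LYP-D3(BJ)/def2-SVP in the gas phase. Right beside it stands a 24.3 kcal/mol barrier in electronic energy above the complex of the two partners at ωB97M-V/def2-TZVP//B3LYP-D3(BJ)/def2-SVP in the gas phase.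

Where do the two gaps stand near the far side of the stretch? Once more the eye goes to C4 and C2, then to O6 and C8, the two contacts that close the ring. At 96% of the stretch of the path in which the bonds change the electronic energy at B3LYP-D3(BJ)/def2-SVP in the gas phase is 34.8 kcal/mol below the complex of the two partners, with C4-C2 at 1.66 Å (bond order 0.94), O6-C8 at 1.44 Å (0.99). At 96% of that stretch the path is not yet at its end: the energy there lies 25.5 kcal/mol above the minimum at the product end of the path. The calculation gives a reaction energy of -60.3 kcal/mol in electronic energy between the minima at the two ends of the path at B3LYP-D3(BJ)/def2-SVP in the gas phase. Oxidised sulfur needs a larger basis than def2-SVP. B3LYP-D3(BJ)/def2-SVP puts this step's reaction energy too low: on the same geometries ωB97M-V/def2-TZVP gives -51.7 kcal/mol.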